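The cyclopropyl member: `C[C:1]#[CH:5].C1CC1[S:7][OH:3]>>C/[CH:1]=[CH:5]/[S@:7](C1CC1)=[O:3]`. The isobutyl member: `C[C:1]#[CH:5].CC(C)C[S:7][OH:3]>>CC(C)C[S@:7](/[CH:5]=[CH:1]/C)=[O:3]`. One class holds both reactions shown: taken from left to right as drawn, either one is a syn addition of a sulfenic acid to an alkyne over five centres, giving the vinyl sulfoxide.

One thing differs between the two drawings: the group on S7 is cyclopropyl in the cyclopropyl member and isobutyl in the isobutyl member. Left-hand side, both members: propyne, `[CH:5]#[C:1]C`, with C1 carrying the methyl group and C5 as the terminal carbon, plus a sulfenic acid, `[OH:3][S:7]C1CC1` in the cyclopropyl member and `CC(C)C[S:7][OH:3]` in the isobutyl member, with H3 on O3 and O3 on S7. Right-hand side: one molecule, the vinyl sulfoxide, `C/[CH:1]=[CH:5]/[S@@:7](=[O:3])C1CC1` for the cyclopropyl member and `C/[CH:1]=[CH:5]/[S@:7](=[O:3])CC(C)C` for the isobutyl member. New on the right in both: C1-H3 and C5-S7. Gone: O3-H3. C1-C5 is drawn triple on the left and double on the right; the sulfur-oxygen bond is drawn single on the left and double on the right. The varied group sits directly on S7, an atom whose bonds change, on both sides; it is attached through a ring carbon in the cyclopropyl member and through a methylene carbon in the isobutyl member.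

For both members the reaction energy is taken between the separate, relaxed molecules of the two sides, right-hand side less left-hand side; only the level changes; the reaction energies stay electronic and in the gas phase; reaction energies are ranked with their signs, the more negative being the lower, and not ranked at 1.0 kcal/mol or less apart; the structures of reactants and products were optimised once, at B3LYP-D3(BJ)/def2-SVP, and both levels use them. For the reaction energy at B3LYP-D3(BJ)/def2-SVP the calculation returns -26.3 kcal/mol for the cyclopropyl member and -24.9 kcal/mol for the isobutyl member: a difference of 1.4 kcal/mol, and the cyclopropyl member lies lower. At ωB97M-V/def2-TZVP the cyclopropyl member shows a reaction energy of -29.3 kcal/mol, the isobutyl member one of -29.6 kcal/mol: too close to call, the difference being 0.3 kcal/mol. Run the isobutyl member's reaction forwards and the cyclopropyl member's backwards, on paper: the energy of that exchange is the isobutyl member's reaction energy less the cyclopropyl member's. The step from B3LYP-D3(BJ)/def2-SVP to ωB97M-V/def2-TZVP changes the reaction energy of the cyclopropyl member by -3.0 kcal/mol and that of the isobutyl member by -4.7 kcal/mol; the difference was +1.4 kcal/mol and becomes -0.3 kcal/mol: a change of 1.7 kcal/mol. For 279 counted pairs from 200 reactions of the class, a pair's difference changes by a median of 0.6 kcal/mol, against 4.4 kcal/mol for a reaction energy alone, both as sizes; in eight pairs out of ten the change is 1.4 kcal/mol or less; a lower member is named at B3LYP-D3(BJ)/def2-SVP in 191 pairs; at ωB97M-V/def2-TZVP that member stays lower in 159, gives way in none, and the call is too close in 32; this pair was itself counted for the class. For one more pair from the class, carry the difference at B3LYP-D3(BJ)/def2-SVP over unchanged; eight times out of ten the difference at ωB97M-V/def2-TZVP lies within 1.4 kcal/mol of that; the lower member stays the lower in 159 of 191 pairs that can be ranked; a difference changes by 0.6 kcal/mol in the median, a reaction energy on its own shifts by 4.4 kcal/mol: at least twice as much; the counts compare one setting with the other and give no verdict on either level. In this pair the difference changes by 1.7 kcal/mol, outside the rule's 1.4 kcal/mol; the cyclopropyl member lies lower at B3LYP-D3(BJ)/def2-SVP, while at ωB97M-V/def2-TZVP no lower member can be named.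

How often such an estimate holds was counted on some computed cases of the class; for further cases it may hold less often.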